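The reaction as drawn, `N#C[C:5]1=[C:4](C#N)[C@H:2]2[CH2:11][CH2:1][C@@H:8]1[CH:3]=[C:7]2c1ccccn1>>N#C[c:5]1[c:4](C#N)[cH:2][c:7](-c2ccccn2)[cH:3][cH:8]1.[CH2:11]=[CH2:1]`, carries a cyano group on C4, another cyano group on C5 and a pyridyl group on C7, and each of these three carbons is bonded directly to a bridgehead carbon: C4 and C7 to C2, C5 to C8. As drawn, from left to right, this step is a retro-Diels-Alder loss of an alkene from a bicyclooctadiene to an arene.

The reactant is a bicyclic dinitrile whose two bridgehead carbons, C2 and C8, each bear one hydrogen and are joined by three two-carbon bridges. One bridge is C4-C5, drawn as a double bond, with both cyano groups on it. Another is C3-C7, also drawn as a double bond: C3 bears one hydrogen, and C7 bears the pyridyl group, attached through the ring carbon next to the pyridine nitrogen. The remaining bridge is saturated and consists of two methylene groups, C1 and C11, with C11 bonded to C2 and C1 bonded to C8. Neither the pyridine ring nor a cyano group has a bond among those that change.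

C2-C11 and C8-C1 break, and these are the two bonds that tie the saturated bridge to the bridgeheads. C1-C11 rises to a double bond, and this pair of carbons leaves as ethene. C2-C4, C2-C7, C5-C8 and C8-C3, all single as drawn in the reactant, gain double-bond character, while C4-C5 and C3-C7 become bonds of a new benzene ring. That six-membered ring runs through C2, C4, C5, C8, C3 and C7; it has cyano groups on the neighbouring carbons C4 and C5, the pyridyl group on C7, and one hydrogen on each of C2, C3 and C8.

Counted from the reactant at its lowest located minimum: electronic energies, gas phase, geometries from B3LYP-D3(BJ)/def2-SVP throughout. This step's barrier reads 30.6 kcal/mol at B3LYP-D3(BJ)/def2-SVP and 36.3 kcal/mol at ωB97M-V/def2-TZVP, a move by +5.7 kcal/mol. Over 78 steps of the class, computed alike, that change has a median of +6.8 kcal/mol; its middle eight tenths run from +6.0 kcal/mol to +8.0 kcal/mol: this step lies under the lower end of that span. A next step of this class computed alike: its barrier at B3LYP-D3(BJ)/def2-SVP plus the class's median, give or take 1.2 kcal/mol, is what to expect at ωB97M-V/def2-TZVP: it held in eight of ten or more of these steps. Held against this step: the sum, 37.4 kcal/mol, lies 1.1 kcal/mol from the barrier at ωB97M-V/def2-TZVP, 36.3 kcal/mol: inside the allowance.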